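Here is the step, and you begin with the bonds that change: `[Rh+2:1]<-1<-2<-3<-4(<-[cH]5[cH]1[cH]2[cH]3[cH-]54)(<-[n:5]1c(-c2cccc[cH:4]2)nc2n(nnc2c1[NH:2]CC)Cc1ccccc1)[O:6]C(=[O:3])C>>[Rh+2:1]<-1<-2<-3<-45(<-[cH-]6[cH]4[cH]3[cH]2[cH]16)(<-[n:5]1c(-c2[c:4]5cccc2)nc2c(c1[NH:2]CC)nnn2Cc1ccccc1)<-[O:6]=C(C)[OH:3]`. As drawn, Rh1-C4 and H4-O3 form, and C4-H4 breaks. As drawn, the step is a metalation of an aromatic carbon by rhodium, with the proton passed to a bound carboxylate. What sits on the metal? In the starting complex Rh1 holds cyclopentadienyl and acetate. Rh1 also holds N5, a ring nitrogen of a six-membered ring with a five-membered ring of three nitrogens fused to it. That fused ring carries a benzyl group on its nitrogen. On one side of N5 stands a carbon with an ethylamino group, whose nitrogen holds H2. On the other side stands a carbon with a phenyl ring, and C4 is an ortho carbon of that phenyl ring. Acetate holds Rh1 through O6, and O3 sits on the same acetate carbon. When Rh1-C4 forms, you get a five-membered ring of Rh1, N5, two carbons and C4. OrbMol v2 (a neural network potential) provided both energies and geometries.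

Now, what does the drawing leave open? Does C4 already touch the metal? It is not drawn, but at the start C4 is in contact with Rh1. Which form of the acetate do you start from? The start is the form with one arm of the carboxylate free, and the cost of getting there from the chelate is left out. What about the charge? The complex is a cation with one charge, computed without a counterion.

Follow the metal and carbon first. Rh1-C4 stands at 2.19 Å at the transition state, against 2.45 Å before the step and 2.02 Å after the step. What happens to the travelling hydrogen? C4-H4 is 1.08 Å before the step and 1.29 Å at the saddle point. H4-O3 runs from 1.37 Å in the transition state to 0.98 Å after the step. Which path does it take? The angle C4-H4-O3 is 167° in the transition structure. What of the other bonds on the metal? At the transition state Rh1-N5 measures 2.09 Å; it is 2.10 Å before the step and 2.09 Å after the step. Rh1-O6 is 2.04 Å before the step, 2.07 Å at the saddle point and 2.14 Å after the step. And the angles at Rh1? The angle O6-Rh1-C4 measures 102° in the transition structure, and the angle N5-Rh1-C4 passes from 78° in the transition state to 79° after the step. Does the ethylamino hydrogen stay near the acetate? H2···O6 is 2.0 Å before the step, 2.1 Å at the saddle point and 2.6 Å after the step.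

Now turn to the energies. OrbMol v2 aims to copy ωB97M-V/def2-TZVPD; a small network trained at that level on similar steps corrected its electronic energies. Zero-point energy is not part of the electronic energies, while a hydrogen moves in this step. The measure is gas-phase electronic energy, from the starting minimum. You pay a barrier that comes to 8.8 kcal/mol to reach the saddle point. A single initial conformer lies behind the barrier. The end lies 10.0 kcal/mol below the start, and you read 18.8 kcal/mol for the reverse step.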